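The forecaster thought at once of a ring closure: a chain of six carbons carrying three conjugated double bonds, with its two methylene ends free to meet. What has to be known before that thought is worth anything? To begin with, what is drawn. The reactant is `CC(C)(C)O[C:2](/[CH:7]=[CH:9]\[CH:5]=[CH2:6])=[CH2:8]`, and the product is `CC(C)(C)O[C:2]1=[CH:7][CH:9]=[CH:5][CH2:6][CH2:8]1`. A tert-butoxy group stands on C2, and C2 is joined to the methylene end C8. The other methylene end is C6. In the product a six-membered ring has appeared, and the tert-butoxy group still stands on a doubly bonded carbon. C6-C8 forms. C6-C5, C9-C7 and C2-C8 each drop to a single bond. C5-C9 and C7-C2 each rise to a double bond.

How high would the climb be? The forecaster reasoned that the oxygen on C2 would push electron density toward C8 and so ease the closure somewhat against the unsubstituted hydrocarbon. It thought that the tert-butyl part would be too remote from the new bond to add any cost. The forecaster also argued that the middle double bond is drawn in the geometry that brings the ends close, so that no isomerisation should have to be paid for. From this it expected a barrier a little under that of the parent triene.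

How long would the new bond be at the top of the climb? The forecaster pictured bonding there that would still be mostly delocalised over the pi system, and it expected a separation of the two ends still clearly beyond the length of a finished single bond.

Where along the way would the top lie? The forecaster reasoned that a sigma bond would replace a pi bond and that energy should therefore be released. It thought that the rotation demanded of the two ends would pull the other way, yet it committed to an early transition state.

So much for what was expected; now each question needs its answer. Is the saddle point a proper one, and does the route hold any stop between the two ends? The optimised saddle point has a single imaginary frequency of 537i cm-1, and the path runs in one stage.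

What is the separation of the two methylene carbons there? The geometry shows a C6-C8 distance of 2.26 Å at the transition state, to be set beside a C6-C8 distance of 1.53 Å at the product end of the path. On that length, the blind forecast of 2.20 Å for C6-C8 at the transition state came out 0.06 Å too short, which counts as a hit.

A height means nothing until its convention is fixed. Here barriers are counted from the reactant at its lowest located minimum; unless something else is named they are given in electronic energy, in the gas phase, at ωB97M-V/def2-TZVP//B3LYP-D3(BJ)/def2-SVP. Does the answer hang on the functional chosen? One alternative yields a barrier of 29.2 kcal/mol in electronic energy above the reactant at its lowest located minimum at M06-2X/def2-TZVP//B3LYP-D3(BJ)/def2-SVP in the gas phase. Another yields a barrier of 29.5 kcal/mol in electronic energy above the reactant at its lowest located minimum at ωB97X-D/def2-TZVP//B3LYP-D3(BJ)/def2-SVP in the gas phase. Does a surrounding medium matter? In a nonpolar continuum, going from the gas phase to the SMD (solvation model based on density) continuum model of toluene at B3LYP-D3(BJ)/def2-SVP, in electronic energy, moves the barrier, counted from the reactant at its lowest located minimum, by 0.5 kcal/mol, which counts as about the same. In a polar one, going from the gas phase to the SMD (solvation model based on density) continuum model of acetonitrile at B3LYP-D3(BJ)/def2-SVP, in electronic energy, moves the barrier, counted from the reactant at its lowest located minimum, by 0.4 kcal/mol, which counts as about the same. What is released over the whole step? The two sides are separated by a -22.0 kcal/mol reaction energy in electronic energy between the separate, relaxed molecules of the two sides at ωB97M-V/def2-TZVP//B3LYP-D3(BJ)/def2-SVP in the gas phase. The reference method itself arrives at a barrier of 29.0 kcal/mol in electronic energy above the reactant at its lowest located minimum at ωB97M-V/def2-TZVP//B3LYP-D3(BJ)/def2-SVP in the gas phase. The blind forecast of 28.5 kcal/mol for the barrier in electronic energy above the reactant at its lowest located minimum at ωB97M-V/def2-TZVP//B3LYP-D3(BJ)/def2-SVP in the gas phase came out 0.5 kcal/mol too low, which counts as a hit.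

The remaining question is how far the bonds have come at the saddle point, and that too needs a definition: by bond order is meant the Wiberg bond order in the IAO basis, by charge the IAO charge, at B3LYP-D3(BJ)/def2-SVP. The new bond appears as C6-C8 with a bond order of 0.43 at the transition state, and C6-C8 stands at 41% of its change in bond order. Around the chain the calculation finds C6-C5 with a bond order of 1.48, C9-C7 with a bond order of 1.44 and C2-C8 with a bond order of 1.41. Between these lie C5-C9 with a bond order of 1.42 and C7-C2 with a bond order of 1.35. As to the place of the saddle point along the way, the blind forecast that the transition state would be early does not hold: this is a central transition state.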